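Start with the groups at the reacting atoms, straight off the drawing: `CC(=O)c1ccc(/[CH:6]=[CH:7]/[CH2:2][N:3]=[N+:8]=[N-:4])cc1>>CC(=O)c1ccc([C@H:6]([CH:7]=[CH2:2])[N:4]=[N+:8]=[N-:3])cc1`. The step drawn here, read from left to right, is a [3,3]-sigmatropic shift of an allylic azide (Winstein rearrangement). The reactant is a benzene ring with two para substituents: one ring carbon bears an acetyl group, and the carbon opposite it bears C6. C6 carries one hydrogen, and its double bond to C7 is drawn trans. C7 also carries one hydrogen and links to C2, a methylene carbon. C2 holds the azide group through N3. Along the azide the atoms run N3, N8, N4: N8 is the central nitrogen with the formal plus charge, and N4 is the terminal nitrogen with the formal minus charge. Counting from N4 through N8, N3, C2 and C7 to C6 gives a chain of six atoms, with N4 and C6 at its two ends. One bond forms and one breaks: N4-C6 forms and N3-C2 breaks. C7-C6 drops to a single bond, and C2-C7 rises to a double bond. New in the product is a terminal vinyl group on C6, with C2 as its methylene end. C6 now bears the aryl ring, one hydrogen, C7 and N4, and it is drawn as a stereocentre of one configuration. N3 is now the terminal nitrogen with the formal minus charge. In this class one molecule passes through the saddle point; level, geometries and harmonic frequencies: B3LYP-D3(BJ)/def2-SVP, gas phase; both barriers count from the reactant at its lowest located minimum. The zero-point energy is the vibrational energy left at absolute zero; the saddle point's share less the starting point's is added to the electronic barrier. With zero-point energy the barrier of this step reads 24.3 kcal/mol, in electronic energy 25.7 kcal/mol: they differ by the correction, -1.4 kcal/mol. 71 steps of the class are counted: their median correction is -1.4 kcal/mol, and four of five run from -1.6 kcal/mol to -1.1 kcal/mol; this step's correction lies inside that range. On a further step of the class take 1.4 kcal/mol off the electronic barrier and keep a margin of 0.3 kcal/mol: that held in at least four of five counted steps. Applied here the rule yields 24.3 kcal/mol, the calculation 24.3 kcal/mol; that leaves 0.0 kcal/mol, which is inside the margin.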